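How high is the barrier when a rhodium centre takes a ring carbon of a thiophene held beside it? The case under discussion is this one: `[Rh+2:4]<-1<-2<-3<-4(<-[cH]5[cH]4[cH]1[cH-]3[cH]25)([O:5]C(C)=[O:6])<-[n:3]1c(-c2[cH:1]ccs2)nc(O)c(c1C([NH:2]S(C(F)(F)F)(=O)=O)=O)O>>[Rh+2:4]<-1<-2<-3<-45(<-[n:3]6c(C([NH:2]S(C(F)(F)F)(=O)=O)=O)c(O)c(nc6-c6scc[c:1]56)O)(<-[cH]5[cH-]1[cH]4[cH]3[cH]52)<-[O:5]=C([OH:6])C`. In kind, the step is a metalation of an aromatic carbon by rhodium, with the proton passed to a bound carboxylate. Arrows in the drawing mark atoms through which ligands lend electrons to the metal, and neighbouring carbons with arrows are held side-on as one unit. The source of structures and energies is OrbMol v2, which is a neural network potential.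

The start can be read group by group. In the starting complex Rh4 carries cyclopentadienyl and acetate. The third group on Rh4 is a pyrimidine, attached through its ring nitrogen N3. That pyrimidine carries hydroxy groups, an amide on the carbon next to N3, and a thiophene on the carbon between its ring nitrogens. The amide nitrogen holds H2 and a trifluoromethanesulfonyl group. In the thiophene, C1 stands next to the carbon joined to the pyrimidine, and it carries H1. The acetate reaches the metal through O5, while its other oxygen, O6, stands free of the metal. At the start C1 is within reach of Rh4, a contact that is not drawn. As drawn, Rh4-C1 and H1-O6 form, and C1-H1 breaks. In the end structure, Rh4 sits in a metallacycle that runs through N3, the pyrimidine carbon, the thiophene carbon and C1, and the acetic acid formed stays on the metal through O5. The whole is a singly charged cation, treated without a counterion.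

The drawing leaves several matters open. How far does the metal travel toward C1, and when does H1 leave it? Rh4-C1 moves from 2.44 Å through 2.16 Å in the transition state to 2.02 Å. C1-H1 runs from 1.08 Å in the first minimum to 1.29 Å at the saddle point, and at the transition state H1-O6 is 1.35 Å, in the second minimum 0.98 Å. Does H1 cross in a straight line? The angle C1-H1-O6 is 173° at the saddle point. What angles does the new ring take up at the metal? The angle N3-Rh4-C1 is 80° in the transition structure and 79° in the second minimum, and at the transition state the angle O5-Rh4-C1 comes to 96°. Do the existing contacts at the metal hold through the step? Rh4-N3 is 2.16 Å in the first minimum, 2.17 Å at the transition state and 2.15 Å in the second minimum, and Rh4-O5 is 2.05 Å in the first minimum, 2.09 Å at the saddle point and 2.15 Å in the second minimum. Does the amide hydrogen H2 stay by O5 during the transfer? In the first minimum the distance H2···O5 is 1.7 Å, at the saddle point 1.7 Å, in the second minimum 1.9 Å.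

What, then, do the energies say? OrbMol v2 was fitted to ωB97M-V/def2-TZVPD; a small network taught at that level on like steps corrected its electronic energies. Opening the carboxylate chelate comes before this step and is not in the barrier. The measure is gas-phase electronic energy, from the starting minimum. The step crosses an 11.8 kcal/mol barrier. The path was followed from one starting conformer. Counted from the start, the final form is 6.2 kcal/mol lower. That leaves 18.0 kcal/mol for the reverse step. Zero-point energy is left out of the electronic energies, while a hydrogen moves in this step.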